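`C[C:7]#[C:3]C.CC(C)(C)[S:2][OH:9]>>CC(C)(C)[S@:2](/[C:3](C)=[CH:7]/C)=[O:9]`

`C[C:7]#[C:3]C.Fc1c(F)c(F)c([S:2][OH:9])c(F)c1F>>C/[CH:7]=[C:3](\C)[S@:2](c1c(F)c(F)c(F)c(F)c1F)=[O:9]`

Read from left to right, both reactions drawn here are of one class: each is a syn addition of a sulfenic acid to an alkyne over five centres, giving the vinyl sulfoxide.

In both reactions the alkyne is the same molecule, a chain of four carbons with the triple bond between C3 and C7 and a methyl group on each of these two atoms. The partner in both is a sulfenic acid, in which S2 is singly bonded to O9 and O9 carries H9. The same changes take place in both: C7-H9 forms, C3-S2 forms and O9-H9 breaks.

The one group that is changed stands directly on S2, an atom that takes on a new bond in the reaction. In the tert-butyl member, S2 is bonded to the central carbon of a tert-butyl group, which carries three methyl groups. In the pentafluorophenyl member, S2 is bonded to one carbon of a six-membered carbon ring whose other five carbons each carry a fluorine atom.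

Each product is a vinyl sulfoxide. There S2 is bonded to its group, to C3 and to O9, the link to O9 being drawn as a double bond. C3 and C7, triple-bonded in the alkyne, are now joined by a double bond, with C3 bearing S2 and a methyl group and C7 bearing the former H9 and a methyl group. The two methyl groups are drawn on the same side of that double bond, as are H9 and S2.

Both members' barriers are counted from the separated molecules; at 1.0 kcal/mol or less a gap counts as too close to call; the energies in both media rest on the geometries optimised in the gas phase; all barriers here are electronic energies from one level, B3LYP-D3(BJ)/def2-SVP.

In the gas phase the barrier is 11.3 kcal/mol for the tert-butyl member and 12.9 kcal/mol for the pentafluorophenyl member: the two lie 1.6 kcal/mol apart, and the tert-butyl member has the lower barrier.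

For the tert-butyl member the barrier in a conductor-like polarizable continuum model of toluene is 12.9 kcal/mol, for the pentafluorophenyl member it is 14.1 kcal/mol; the tert-butyl member's is the lower by 1.2 kcal/mol.

Between the gas phase and the conductor-like model of toluene the two barriers move by +1.6 kcal/mol (the tert-butyl member) and +1.2 kcal/mol (the pentafluorophenyl member); the gap between the two, counted as the pentafluorophenyl member's barrier less the tert-butyl member's, changes from +1.6 kcal/mol to +1.2 kcal/mol, by 0.4 kcal/mol.

With 274 pairs of 197 reactions of this class counted, the median size of a barrier's move is 1.8 kcal/mol, that of a gap's move 0.2 kcal/mol; 0.4 kcal/mol or less is the move of eight gaps in ten; of the 119 pairs with a called gap in the gas phase the order is the same in the conductor-like model of toluene for 111, the other way round for none and too close to call for 8; this pair is among those counted.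

If a further pair of this class is in question, the gap in the gas phase stands for the gap in the conductor-like model of toluene, give or take 0.4 kcal/mol in eight cases of ten; a barrier by itself moves by 1.8 kcal/mol in the median, at least twice as far as a gap (0.2 kcal/mol); the 0.4 kcal/mol comes from the spread of the gaps' moves and says nothing of the error of the continuum model.

Here the gap moves by 0.4 kcal/mol, which is within the allowance of 0.4 kcal/mol; the pair's order holds: the tert-butyl member has the lower barrier in the gas phase and in the conductor-like model of toluene.

How often such an estimate holds was counted on some computed cases of the class; for further cases it may hold less often.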